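Which bonds have to be made here, and which have to go? The labelled reaction holds the answer: `Fc1c(F)c(F)c([N:6]=[N+:1]=[N-:3])c(F)c1F.O=[N+]([O-])[CH:7]=[CH2:5]>>O=[N+]([O-])[C@@H:7]1[N:3]=[N:1][N:6](c2c(F)c(F)c(F)c(F)c2F)[CH2:5]1`. Two bonds form, N6-C5 and N3-C7. No bond breaks outright, and C5-C7 and N1-N6 each drop to a single bond. N6 carries the ring with five fluorine atoms, C7 carries the nitro group and C5 is the methylene end, so the drawn product holds a five-membered ring of C5, C7, N3, N1 and N6. The step drawn here, read from left to right, is a 1,3-dipolar cycloaddition of an azide to an alkene.

What has to be known before a barrier for this step means anything? Every barrier belongs to some level, and the opening question is which one. The saddle point and the minima on both sides were optimised at B3LYP-D3(BJ)/def2-SVP, and each other level here is a single point on those same geometries. Unless the sentence names something else, read every energy as electronic energy at B3LYP-D3(BJ)/def2-SVP in the gas phase and every barrier as measured from the separated molecules.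

How high does the saddle point stand at the level that located it? The calculation gives a 9.9 kcal/mol barrier above the separated molecules, in electronic energy at B3LYP-D3(BJ)/def2-SVP in the gas phase. And what separates the two sides of the drawn equation? For them there is a reaction energy that comes to -24.9 kcal/mol between the separate, relaxed molecules of the two sides, in electronic energy at B3LYP-D3(BJ)/def2-SVP in the gas phase.

Does that barrier survive a change of level on these same structures, and by how much does it move if it does? Take the next level. The saddle point now comes out with a 12.2 kcal/mol barrier above the separated molecules, in electronic energy at PBE0-D3(BJ)/def2-TZVP//B3LYP-D3(BJ)/def2-SVP in the gas phase. The two sides of the step come out with a reaction energy that comes to -27.8 kcal/mol between the separate, relaxed molecules of the two sides, in electronic energy at PBE0-D3(BJ)/def2-TZVP//B3LYP-D3(BJ)/def2-SVP in the gas phase. How wide is the gap between the two barriers? Set against B3LYP-D3(BJ)/def2-SVP, PBE0-D3(BJ)/def2-TZVP//B3LYP-D3(BJ)/def2-SVP raises the barrier, counted from the separated molecules, by 2.3 kcal/mol; both barriers are in electronic energy in the gas phase.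

One more level remains to be questioned. Here the computed saddle point carries a 13.5 kcal/mol barrier above the separated molecules, in electronic energy at ωB97X-D/def2-SVP//B3LYP-D3(BJ)/def2-SVP in the gas phase. The two sides of the step stand at a reaction energy that comes to -31.4 kcal/mol between the separate, relaxed molecules of the two sides, in electronic energy at ωB97X-D/def2-SVP//B3LYP-D3(BJ)/def2-SVP in the gas phase. And the gap to the barrier at the geometry's own level? Set against B3LYP-D3(BJ)/def2-SVP, ωB97X-D/def2-SVP//B3LYP-D3(BJ)/def2-SVP raises the barrier, counted from the separated molecules, by 3.6 kcal/mol; both barriers are in electronic energy in the gas phase.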